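Start with what sits on the reacting atoms. The reaction as drawn is `Cl[C:4]#[N+:8][N-:5]c1ccccc1.Fc1c(F)c(F)c([C:2]#[CH:3])c(F)c1F>>Fc1c(F)c(F)c(-[c:2]2[n:5](-c3ccccc3)[n:8][c:4](Cl)[cH:3]2)c(F)c1F`. In the dipole partner `Cl[C:4]#[N+:8][N-:5]c1ccccc1`, C4 carries the chlorine, N8 sits in the middle and N5 carries a phenyl ring. In the alkyne `[CH:3]#[C:2]c1c(F)c(F)c(F)c(F)c1F`, C3 carries a hydrogen and C2 carries the pentafluorophenyl ring. The second reaction keeps `Cl[C:4]#[N+:8][N-:5]c1ccccc1` and swaps the alkyne for `[CH:3]#[C:2]c1ccoc1`, which has a 3-furyl ring on C2. Two new bonds form, C4-C3 and N5-C2. Each product has a five-membered ring with two adjacent nitrogens, and the phenyl ring on N5 ends up beside the ring on C2. The one change sits directly on C2, an atom that takes on a new bond.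

The forecaster reasoned that the dipole stays the same and that the whole difference should come from the group on C2. It reasoned that the filled orbital of the dipole would interact mainly with the empty orbital of the alkyne. The forecaster expected the pentafluorophenyl group to pull density from the triple bond and bring that empty orbital down. The 3-furyl group was expected to act as a mild donor and push the alkyne's orbitals up. The forecaster thought that the ortho fluorines near the phenyl ring on N5 would trim this advantage without reversing it. The forecaster concluded that the pentafluorophenyl member would have the lower barrier. It judged the size of the gap as well.

Read every energy as electronic energy at ωB97M-V/def2-TZVP on geometries from B3LYP-D3(BJ)/def2-SVP in the gas phase unless the sentence names something else, and every barrier as measured from the separated molecules. The blind forecast that the pentafluorophenyl member would have the lower barrier holds: the barrier in electronic energy above the separated molecules at ωB97M-V/def2-TZVP//B3LYP-D3(BJ)/def2-SVP in the gas phase for the pentafluorophenyl member, 1.2 kcal/mol, is lower than that for the 3-furyl member, 3.1 kcal/mol. On the size of the gap, the blind forecast of 1.5 kcal/mol for the gap by which the pentafluorophenyl member would lie below the other, both barriers taken in electronic energy above the separated molecules at ωB97M-V/def2-TZVP//B3LYP-D3(BJ)/def2-SVP in the gas phase, came out 0.4 kcal/mol too small, which counts as a hit. In the calculation, the barrier in electronic energy above the separated molecules at ωB97M-V/def2-TZVP//B3LYP-D3(BJ)/def2-SVP in the gas phase of the 3-furyl member lies 1.9 kcal/mol above that of the pentafluorophenyl member.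

Now the transition states, where the reacting atoms form a ring of five atoms in both members. For the progress of the bonds, bond orders are Wiberg bond orders in the IAO basis, at B3LYP-D3(BJ)/def2-SVP. The transition state is early in both members. The group sits on C2, and the new bond at that atom is N5-C2. Here N5-C2 at the transition state of the pentafluorophenyl member, 2.85 Å, is longer than that bond at the transition state of the 3-furyl member, 2.75 Å. The other new bond, C4-C3, closes at the alkyne carbon that bears the hydrogen. For this bond, C4-C3 at the transition state of the 3-furyl member, 2.36 Å, is longer than that bond at the transition state of the pentafluorophenyl member, 2.27 Å. Turning to progress, the two members are about the same in the share of its change in bond order that C4-C3 has made and the share of its change in bond order that N5-C2 has made, all at the transition state. At the end of the step, the reaction energy in electronic energy between the separate, relaxed molecules of the two sides at ωB97M-V/def2-TZVP//B3LYP-D3(BJ)/def2-SVP in the gas phase for the pentafluorophenyl member, -116.6 kcal/mol, and that for the 3-furyl member, -116.2 kcal/mol, are about the same.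

Which C4-C3 distance goes with the lower barrier in this pair?

In this pair the lower barrier in electronic energy above the separated molecules at ωB97M-V/def2-TZVP//B3LYP-D3(BJ)/def2-SVP in the gas phase goes with the shorter C4-C3 distance at the transition state.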